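`CC[CH:4]=[N+:7]=[N-:3].COC(OC)[C:2]#[CH:9]`

The question is what happens to the barrier and the transition state of a diazo cycloaddition when the ethyl group on C4 is exchanged for an acetyl group. As drawn, the ethyl member is `CC[CH:4]=[N+:7]=[N-:3].COC(OC)[C:2]#[CH:9]>>CC[C@H:4]1[N:7]=[N:3][CH:9]=[C:2]1C(OC)OC`. C4 carries the ethyl group and one hydrogen; it is bonded to N7, and N3 stands at the other end of the diazo unit. The alkyne `[CH:9]#[C:2]C(OC)OC` carries its acetal group on C2, and C9 is the terminal carbon. In the acetyl member the alkyne stays and the diazo compound is `CC(=O)[CH:4]=[N+:7]=[N-:3]`, with the carbonyl carbon of the acetyl group bonded to C4. C4-C2 forms and N3-C9 forms, so the product holds a five-membered ring of C4, N7, N3, C9 and C2. The group that varies stands directly on an atom that gains a bond.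

The forecaster reasoned that a diazo compound of this kind would react as the electron-rich partner. An ethyl group on C4 should push the occupied orbital of the dipole up and make it a better nucleophile. An acetyl group on C4 should draw electron density out of the dipole and pull that orbital down. The forecaster also argued that the acetyl group would stabilise the starting diazo compound by delocalisation onto the carbonyl, and that this gain would be lost once C4 turned tetrahedral. The forecaster concluded that both effects would point the same way, with the ethyl member having the lower barrier. The forecaster judged the size of that gap from how a conjugating carbonyl on a dipole carbon would compare with a simple alkyl group.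

The setting, unless another is named: electronic energy, ωB97M-V/def2-TZVP//B3LYP-D3(BJ)/def2-SVP, the gas phase, with a barrier measured from the separated molecules. For the direction of the effect, the blind forecast that the ethyl member would have the lower barrier holds: the barrier in electronic energy above the separated molecules at ωB97M-V/def2-TZVP//B3LYP-D3(BJ)/def2-SVP in the gas phase for the acetyl member, 15.4 kcal/mol, is higher than that for the ethyl member, 11.2 kcal/mol. The blind forecast of 5.0 kcal/mol for the gap by which the ethyl member would lie below the other, both barriers taken in electronic energy above the separated molecules at ωB97M-V/def2-TZVP//B3LYP-D3(BJ)/def2-SVP in the gas phase, came out 0.8 kcal/mol too large, which counts as a hit. Between the two members, the barrier in electronic energy above the separated molecules at ωB97M-V/def2-TZVP//B3LYP-D3(BJ)/def2-SVP in the gas phase of the ethyl member lies 4.2 kcal/mol below that of the acetyl member.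

Next come the two transition states, each a ring of five reacting atoms. For their bonds and atoms, the charges are IAO charges and the bond orders are of Wiberg's kind, in the IAO basis, at B3LYP-D3(BJ)/def2-SVP. The transition state is early in both members. The new bond at the atom that carries the group is C4-C2. For this bond and for C9, the two members are about the same in the share of its change in bond order that C4-C2 has made and the charge on C9, all at the transition state. N3 stands two bonds from C4, and N3-C9 is the other new bond. N3-C9 has covered 27% of the way to its product bond order at the transition state of the acetyl member, while N3-C9 has covered 22% of the way to its product bond order at the transition state of the ethyl member.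

At C4 itself, the charge on C4 at the transition state of the ethyl member, -0.13 e, is more positive than that at the transition state of the acetyl member, -0.17 e. C2 is the alkyne atom that meets C4, and the charge on C2 at the transition state of the ethyl member, -0.10 e, is more negative than that at the transition state of the acetyl member, -0.07 e. The step ends in the ring, and the reaction energy in electronic energy between the separate, relaxed molecules of the two sides at ωB97M-V/def2-TZVP//B3LYP-D3(BJ)/def2-SVP in the gas phase for the acetyl member, -51.8 kcal/mol, is higher than that for the ethyl member, -62.5 kcal/mol. A second pair of barriers comes from the method of the geometries: the barrier in electronic energy above the separated molecules at B3LYP-D3(BJ)/def2-SVP in the gas phase for the acetyl member, 10.3 kcal/mol, is higher than that for the ethyl member, 7.7 kcal/mol. That leaves N3, the nitrogen of the second new bond, where the charge on N3 at the transition state of the acetyl member, -0.06 e, is more positive than that at the transition state of the ethyl member, -0.10 e.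

Does the barrier go along with the charge on N3 here?

In this pair the lower barrier in electronic energy above the separated molecules at ωB97M-V/def2-TZVP//B3LYP-D3(BJ)/def2-SVP in the gas phase goes with the more negative charge on N3 at the transition state.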